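Two bonds are at stake in `CC[C:8](=O)[N:5](C)/[CH:7]=[N:9]/C1CC1>>CC[C:8](=O)[N:9](C1CC1)/[CH:7]=[N:5]/C`: C8-N9 has to form and C8-N5 has to break. C8 is the carbonyl carbon of the propanoyl group. It starts on N5, the nitrogen that carries the methyl group, and ends on N9, the nitrogen that carries the cyclopropyl ring. C7 keeps its hydrogen and stands between the two nitrogens on both sides of the arrow, but its double bond changes partner: N5-C7 rises to a double bond and C7-N9 drops to a single bond. The ethyl chain, the methyl group and the three-membered ring come through as drawn. The step drawn here, read from left to right, is a 1,3-shift of an acyl group between the two nitrogens of an amidine.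

For a chemist weighing up this compound, the practical questions are plain. How high is the barrier for carrying the acyl group from N5 to N9? How much does that figure depend on the level chosen? And what energy separates the two ends of the step? The saddle point and the minima on both sides were optimised at B3LYP-D3(BJ)/def2-SVP, and every other level here is a single point on those geometries. Here the level is B3LYP-D3(BJ)/def2-SVP in the gas phase, energies are told in electronic energy and a barrier is measured from the reactant at its lowest located minimum, save where something else is named.

Begin with what each change of level does to the barrier, taking the levels one at a time. Start with the level whose name opens like that of the geometry's own. Set against B3LYP-D3(BJ)/def2-SVP, B3LYP/6-31G(d)//B3LYP-D3(BJ)/def2-SVP raises the barrier, counted from the reactant at its lowest located minimum, by 1.3 kcal/mol; both barriers are in electronic energy in the gas phase. Now a different name altogether. Set against B3LYP-D3(BJ)/def2-SVP, PBE0-D3(BJ)/def2-TZVP//B3LYP-D3(BJ)/def2-SVP lowers the barrier, counted from the reactant at its lowest located minimum, by 1.7 kcal/mol; both barriers are in electronic energy in the gas phase. Two names with the same Greek opening remain. Set against B3LYP-D3(BJ)/def2-SVP, ωB97M-V/def2-TZVP//B3LYP-D3(BJ)/def2-SVP moves the barrier, counted from the reactant at its lowest located minimum, by 0.1 kcal/mol: the two values count as about the same; both barriers are in electronic energy in the gas phase. The other of the pair comes next. Set against B3LYP-D3(BJ)/def2-SVP, ωB97X-D/def2-TZVP//B3LYP-D3(BJ)/def2-SVP moves the barrier, counted from the reactant at its lowest located minimum, by 0.2 kcal/mol: the two values count as about the same; both barriers are in electronic energy in the gas phase.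

Now the barriers themselves, the figures a chemist carries away from a calculation like this one. On the geometries optimised at B3LYP-D3(BJ)/def2-SVP, the saddle point's and those of the minima on both sides, the barrier in electronic energy above the reactant at its lowest located minimum in the gas phase comes to 41.8 kcal/mol at B3LYP-D3(BJ)/def2-SVP, 43.1 kcal/mol at B3LYP/6-31G(d), 40.1 kcal/mol at PBE0-D3(BJ)/def2-TZVP, 41.7 kcal/mol at ωB97M-V/def2-TZVP and 41.6 kcal/mol at ωB97X-D/def2-TZVP.

That leaves the energy between the two ends of the step, the methyl-bearing acyl nitrogen on one side and the cyclopropyl-bearing one on the other. The step has a 4.5 kcal/mol reaction energy in electronic energy between the reactant and the product, each at its lowest located minimum at B3LYP-D3(BJ)/def2-SVP in the gas phase. Its two ends also show a 5.1 kcal/mol reaction energy in electronic energy between the reactant and the product, each at its lowest located minimum at B3LYP/6-31G(d)//B3LYP-D3(BJ)/def2-SVP in the gas phase and a 4.2 kcal/mol reaction energy in electronic energy between the reactant and the product, each at its lowest located minimum at PBE0-D3(BJ)/def2-TZVP//B3LYP-D3(BJ)/def2-SVP in the gas phase. The remaining pair of levels gives a 3.0 kcal/mol reaction energy in electronic energy between the reactant and the product, each at its lowest located minimum at ωB97M-V/def2-TZVP//B3LYP-D3(BJ)/def2-SVP in the gas phase and a 3.4 kcal/mol reaction energy in electronic energy between the reactant and the product, each at its lowest located minimum at ωB97X-D/def2-TZVP//B3LYP-D3(BJ)/def2-SVP in the gas phase.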